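The 3-furyl member: `c1cc([C@H:4]2[CH:3]=[CH:6][CH2:5][N:2]=[N:8]2)co1>>c1cc(/[CH:4]=[CH:3]/[CH:6]=[CH2:5])co1.[N:8]#[N:2]`

The methoxymethyl member: `COC[C@H:4]1[CH:3]=[CH:6][CH2:5][N:2]=[N:8]1>>COC/[CH:4]=[CH:3]/[CH:6]=[CH2:5].[N:2]#[N:8]`

As drawn, from left to right, either reaction is a retro-Diels-Alder loss of dinitrogen from a 3,6-dihydropyridazine to a diene.

Same in both reactions: a six-membered ring of four carbons and two adjacent nitrogens, with one carbon-carbon double bond and one nitrogen-nitrogen double bond. Going round the ring: C4, C3, C6, C5, N2, N8, and back to C4. C3-C6 is the carbon-carbon double bond, N2-N8 the nitrogen-nitrogen double bond. C5 is a methylene carbon, and C4 carries one hydrogen and the substituent. The labels mean the same thing in both drawings. C4-N8 and C5-N2 break; as drawn, no bond forms between atoms that were apart. Among the bonds that stay, C4-C3 rises to a double bond, C6-C5 rises to a double bond, C3-C6 drops to a single bond, and N2-N8 becomes the triple bond of dinitrogen. The one group that differs sits directly on C4, an atom that loses a bond. The 3-furyl member has a furan ring bonded there through a ring carbon; the methoxymethyl member has a methylene carrying a methoxy group. The products are dinitrogen and an open-chain diene running C4, C3, C6, C5, with C5 as the methylene end, the group on C4, and the chain drawn trans about C4-C3.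

No lower barrier is named where the two lie within 1.0 kcal/mol; the barriers are told at B3LYP-D3(BJ)/def2-SVP, in the gas phase, all of them; the two barriers have one kind of zero: the reactant at its lowest located minimum; both kinds of energy are asked on one set of geometries, optimised at B3LYP-D3(BJ)/def2-SVP, with the harmonic frequencies from there; the free energies are for 298.15 K, each molecule taken as an ideal gas at 1 atm. In electronic energy the barrier is 5.8 kcal/mol for the 3-furyl member and 8.4 kcal/mol for the methoxymethyl member; the 3-furyl member's is the lower by 2.6 kcal/mol. The 3-furyl member's barrier stands at 3.9 kcal/mol and the methoxymethyl member's at 6.8 kcal/mol in free energy: the two lie 2.9 kcal/mol apart, and the 3-furyl member has the lower barrier. The change from electronic energy to free energy moves the 3-furyl member's barrier by -1.9 kcal/mol and the methoxymethyl member's by -1.6 kcal/mol; the gap between the two, counted as the methoxymethyl member's barrier less the 3-furyl member's, changes from +2.6 kcal/mol to +2.9 kcal/mol, by 0.3 kcal/mol. Across 315 counted pairs of 253 reactions in this class, barriers move by 1.8 kcal/mol in the median, gaps by 0.4 kcal/mol, each taken without its sign; in eight of ten pairs the gap moves by 0.7 kcal/mol at most; where the gap is called in electronic energy, in 144 pairs, the order holds in free energy in 120, turns in none and is too close to call in 24; the count holds this pair too. Turning to a further pair of the class, carry the gap over from electronic energy to free energy unchanged and allow 0.7 kcal/mol, which covers eight cases of ten; a barrier by itself moves by 1.8 kcal/mol in the median, at least twice as far as a gap (0.4 kcal/mol); the 0.7 kcal/mol comes from the spread of the gaps' moves and holds nothing of the error of the harmonic treatment. For this pair the gap's move is 0.3 kcal/mol: within the 0.7 kcal/mol of eight in ten; the order of the two holds, with the 3-furyl member the lower in electronic energy as in free energy.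

How often such an estimate holds was counted on some computed cases of the class; for further cases it may hold less often.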